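`C1CC([C@@H:6]([F:5])[CH2:7][SiH3:8])C1`

As a synthetic chemist I start with what hangs on the two carbons that matter. C6 carries the fluorine F5, the ring and one hydrogen. Its neighbour C7 is a methylene carbon, and C7 carries the silyl group through Si8, which has three hydrogens of its own. The ring is a cyclobutane, four carbons closed on themselves, and none of its bonds is drawn as changing. So the fluorine sits on one carbon and the silicon on the next one along, with a single bond between C6 and C7. C6 is also drawn as a stereocentre, and that centre is gone on the right-hand side.

The step as drawn is `C1CC([C@@H:6]([F:5])[CH2:7][SiH3:8])C1>>[F:5][SiH3:8].C1CC([CH:6]=[CH2:7])C1`. The step drawn here, read from left to right, is a four-centre beta-elimination of a 2-substituted ethylsilane. The left-hand side holds the single molecule `[F:5][C@@H:6]([CH2:7][SiH3:8])C1CCC1`, and the right-hand side holds two molecules, `[F:5][SiH3:8]` and `[CH2:7]=[CH:6]C1CCC1`. Comparing the two sides atom by atom, Si8-F5 forms. Si8-C7 breaks. C6-F5 breaks. C7-C6 rises to a double bond. So the fluorine ends up on silicon, the silyl group ends up off the carbon chain, and the ring ends up carrying a two-carbon alkene arm. The three hydrogens on Si8 stay there, and so do the hydrogens on C6 and C7.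

Now to the numbers. What follows is electronic energy at B3LYP-D3(BJ)/def2-SVP in the gas phase wherever nothing else is named, with each barrier counted from the minimum at the reactant end of the path. By bond order is meant the Wiberg bond order in the IAO basis.

Look at Si8 and F5, the pair that the new bond joins, and at C6-F5 and Si8-C7, the two bonds drawn as breaking. 3% into the stretch of the path in which the bonds change, the electronic energy at B3LYP-D3(BJ)/def2-SVP in the gas phase stands at 7.0 kcal/mol above the minimum at the reactant end of the path; Si8-F5 is 2.37 Å long (bond order 0.07), Si8-C7 is 1.91 Å long (0.88), C6-F5 is 1.43 Å long (0.80).

Where does the transition state lie? The transition state lies at 50% of the stretch of the path in which the bonds change. Judged by how far the bond changes have come at the transition state, 52% on average (under 40% early, over 60% late), the transition state is central; the per cent of the stretch says where it lies on the way, which is another measure. The path has a single stage.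

How high does the path climb to reach it? The calculation puts that top at a 32.1 kcal/mol barrier in electronic energy above the minimum at the reactant end of the path at B3LYP-D3(BJ)/def2-SVP in the gas phase. Beside that figure stands a 29.5 kcal/mol barrier in electronic energy above the minimum at the reactant end of the path at ωB97M-V/def2-TZVP//B3LYP-D3(BJ)/def2-SVP in the gas phase.

Now go over the top and look again at F5, C6, C7 and Si8. 76% into the stretch of the path in which the bonds change, the electronic energy at B3LYP-D3(BJ)/def2-SVP in the gas phase stands at 21.0 kcal/mol above the minimum at the reactant end of the path; Si8-F5 is 1.70 Å long (bond order 0.58), Si8-C7 is 2.40 Å long (0.22), C6-F5 is 2.24 Å long (0.05). The point at 76% of that stretch is not the path's end: its energy stands 32.5 kcal/mol above the minimum at the product end of the path. The calculation gives a -11.5 kcal/mol reaction energy in electronic energy between the minima at the two ends of the path at B3LYP-D3(BJ)/def2-SVP in the gas phase.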